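Take the structures as drawn. The reaction of the (methoxycarbonyl)methyl member is `COC(=O)C[N+:4](=[CH2:9])[O-:8].O=C/[CH:5]=[CH:6]/C(F)(F)F>>COC(=O)C[N:4]1[CH2:9][C@H:5](C=O)[C@@H:6](C(F)(F)F)[O:8]1`. Its dipole, `COC(=O)C[N+:4](=[CH2:9])[O-:8]`, has that group on N4, the atom between C9 and O8. The ethyl member, `CC[N+:4](=[CH2:9])[O-:8]`, has an ethyl group on N4 and is otherwise alike. The alkene `O=C/[CH:5]=[CH:6]/C(F)(F)F` is common to both, with a formyl group on C5 and a trifluoromethyl group on C6.

C9-C5 and O8-C6 form, and C9-N4 and C5-C6 drop to a single bond. The product `COC(=O)C[N:4]1[CH2:9][C@H:5](C=O)[C@@H:6](C(F)(F)F)[O:8]1` holds a ring of five atoms. The varied group sits on N4, which is bonded to C9 and to O8 and takes on no new bond.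

What does the group on N4 do to the barrier? The forecaster reasoned that the alkene would draw electrons from the nitrone. The forecaster expected the ethyl group to push a little density onto the nitrone and to improve the match with the empty orbital of the alkene. The forecaster expected the ester carbonyl to pull density through the methylene and leave a poorer donor. It also reasoned that the methylene hydrogens might give the free reactant a small extra stabilization that would be partly lost on the way to the transition state. The forecaster concluded that the ethyl member would have the lower barrier. It reasoned that both effects would act through one saturated carbon and that this would limit the gap.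

What follows is electronic energy at ωB97M-V/def2-TZVP on geometries from B3LYP-D3(BJ)/def2-SVP in the gas phase, with each barrier counted from the separated molecules, wherever nothing else is named. The members are compared by their exo transition states, and the endo ones are left out. The blind forecast that the ethyl member would have the lower barrier does not hold: the barrier in electronic energy above the separated molecules at ωB97M-V/def2-TZVP//B3LYP-D3(BJ)/def2-SVP in the gas phase for the ethyl member, 6.0 kcal/mol, is higher than that for the (methoxycarbonyl)methyl member, 4.0 kcal/mol. On the gap, the blind forecast of 1.2 kcal/mol for the gap by which the ethyl member would lie below the other, both barriers taken in electronic energy above the separated molecules at ωB97M-V/def2-TZVP//B3LYP-D3(BJ)/def2-SVP in the gas phase, came out 3.2 kcal/mol too large. Set side by side, the barrier in electronic energy above the separated molecules at ωB97M-V/def2-TZVP//B3LYP-D3(BJ)/def2-SVP in the gas phase of the (methoxycarbonyl)methyl member lies 2.0 kcal/mol below that of the ethyl member.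

Now the transition states. The bond orders are of Wiberg's kind, in the IAO basis, at B3LYP-D3(BJ)/def2-SVP. The transition state is early in both members. The questions for the bonds are how long C9-C5 and O8-C6 are and how far each has come. The two members are about the same in the C9-C5 distance, the O8-C6 distance, the share of its change in bond order that C9-C5 has made and the share of its change in bond order that O8-C6 has made, all at the transition state.

Where does the step end? The reaction energy in electronic energy between the separate, relaxed molecules of the two sides at ωB97M-V/def2-TZVP//B3LYP-D3(BJ)/def2-SVP in the gas phase for the ethyl member, -34.1 kcal/mol, is higher than that for the (methoxycarbonyl)methyl member, -38.1 kcal/mol.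

Alongside these barriers stands one more pair. The barrier in electronic energy above the separated molecules at B3LYP-D3(BJ)/def2-SVP in the gas phase for the (methoxycarbonyl)methyl member, -1.8 kcal/mol, is lower than that for the ethyl member, 0.8 kcal/mol.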